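What does it do to a four-membered transition state when the group on one of its carbons is exchanged, methyl for amino? The case consists of two additions. In the methyl member, `C/C=C\N` meets `CN(C)N` and gives `CC(C)C(N)N(C)N`; in the amino member, `N/C=C\N` takes the place of the alkene and the product is `CC(N)C(N)N(C)N`. The labelled form of the methyl member is `C/[CH:5]=[CH:1]\N.C[N:6](N)[CH3:4]>>C[CH:5]([CH:1](N)[N:6](C)N)[CH3:4]`.

The drawn structures show the same bookkeeping in both. A methyl carbon, C4, is bonded to N6 in the hydrazine and to C5 in the product. C4-N6 breaks, C4-C5 forms, N6-C1 forms, and C1-C5 drops to a single bond. The reacting atoms C1, C5, C4 and N6 make up a ring of four atoms at the saddle point. The varied group stands on C5 itself, an atom that receives a new bond; the amino group on C1 is common to both members.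

Three questions are open. How high is the barrier in each member? Which of the two new bonds has come further at each saddle point? What charge does C5 carry there?

On the energies, what follows is electronic energy at B3LYP-D3/TZVP in the gas phase wherever nothing else is named, with each barrier counted from the separate reactants, each as the data set optimised it on its own. The energies are the RGD1 data set's own, at B3LYP-D3/TZVP; the set assigned each saddle point to its reaction with a trained classifier and reports no path followed from any of them at a DFT level; bond orders and charges are ours, at B3LYP-D3(BJ)/def2-SVP on the data set's geometries. For the exchange of the group, the calculation finds that going from the methyl member to the amino member lowers the barrier in electronic energy at B3LYP-D3/TZVP in the gas phase (above the separate reactants, each as the data set optimised it on its own) by 1.1 kcal/mol, from 79.3 kcal/mol to 78.2 kcal/mol.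

The saddle points are described by bond orders and charges: by bond order is meant the Wiberg bond order in the IAO basis, by charge the IAO charge, at B3LYP-D3(BJ)/def2-SVP on the data set's geometries. The new bond at the varied carbon is C4-C5, and it is set against the new bond at the other alkene carbon. The computed bond orders say that at the transition state of the methyl member, C4-C5 is less advanced than N6-C1. Likewise, N6-C1 is further along than C4-C5 at the transition state of the amino member. How C4-N6 stands relative to either new bond is a matter that the calculation leaves undecided. On the position of the saddle point between the two sides, the transition state is central in both members.

Next comes the atom that bears the varied group. In the computed charges, the charge on C5 at the transition state of the amino member, -0.26 e, is more positive than that at the transition state of the methyl member, -0.33 e. For the other descriptors of the saddle point, the two members are about the same in the mean share of their change in bond order that the three forming and breaking bonds have made, the charge on C4, the charge on N6, the charge on C1 and the synchronicity, all at the transition state.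

There remains the product side of each member, where the reaction energy in electronic energy at B3LYP-D3/TZVP in the gas phase (between the molecules of the two sides, each as the data set optimised it on its own) for the methyl member, -20.1 kcal/mol, is lower than that for the amino member, -18.2 kcal/mol.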